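The case is the step `COC(OC)[C@H:6]1[CH:3]=[C:7](OC)[C:2]1=O>>COC(OC)/[CH:6]=[CH:3]/[C:7](OC)=[C:2]=O`, and its substituents can be read directly off the drawing. The reactant `CO[C:7]1=[CH:3][C@H:6](C(OC)OC)[C:2]1=O` is a cyclobutenone, a four-membered carbocycle. C2 is the ketone carbon of the ring and bears the carbonyl oxygen. On one side of it stands C7, which carries a methoxy group and is joined to C3 by the ring double bond. On the other side stands C6, the one saturated ring atom, which carries a hydrogen and a dimethoxymethyl group. C3 completes the ring between C7 and C6 and carries only a hydrogen. The oxygen of the methoxy group is attached directly to C7, whereas the two oxygens of the dimethoxymethyl group stand one carbon removed from C6.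

The product `CO[C:7](=[C:2]=O)/[CH:3]=[CH:6]/C(OC)OC` is an open chain, a vinylketene of the same formula, and setting the two drawings side by side tells what must happen. C2-C6 breaks, and no new bond forms: the ring opens. C2-C7 rises to a double bond, which gives the ketene unit, with C2 doubly bonded to both C7 and the oxygen. C3-C6 rises to a double bond, and C7-C3 drops to a single bond. The reactant is drawn with two double bonds, the product with three. Every substituent stays on its carbon: the methoxy group remains on C7 and the dimethoxymethyl group on C6, now an alkene carbon. C6 is a stereocentre in the reactant as drawn; the product has no stereocentre, and its C3-C6 double bond is drawn trans. The drawings settle which bonds change, and they leave open the height of the barrier. How high is it?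

Energies are electronic, at B3LYP-D3(BJ)/def2-SVP; the barrier is counted from the minimum at the reactant end of the path; each number in a solvent rests on single points at the gas-phase geometries and is set against the gas phase; 0.5 kcal/mol or less counts as about the same. For this ring opening the calculation finds a barrier of 28.0 kcal/mol in the gas phase. Acetonitrile raises the barrier by 1.4 kcal/mol in the conductor-like model and raises it by 1.6 kcal/mol in SMD. Toluene raises the barrier by 0.8 kcal/mol in the conductor-like model and raises it by 1.0 kcal/mol in SMD. In the conductor-like model the barrier comes out 0.6 kcal/mol higher in acetonitrile than in toluene. By charge is meant the IAO charge. The labelled atoms are the four ring carbons of the reactant as drawn, the ketone carbon C2, the methoxy-bearing C7, the ring carbon C3 and the dimethoxymethyl-bearing C6, and at them C2-C6 breaks, C2-C7 rises to a double bond, C3-C6 rises to a double bond and C7-C3 drops to a single bond. The labelled atoms bear about as much charge, whatever its sign, at the transition state as at the reactant end of the path. In every 100 steps computed alike whose labelled atoms bear about as much charge, signs aside, at the transition state, acetonitrile in the conductor-like model lowers the barrier in 51, raises it in 16 and leaves it about the same in 33: this step belongs to the 16 with the higher barrier; in SMD acetonitrile raises this step's barrier.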